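`N#CC[C:7]#[N+:6][S-:4].CC[C:5](C=O)=[CH2:3]>>CC[C@:5]1(C=O)[C:7](CC#N)=[N:6][S:4][CH2:3]1`

`C[C:7]#[N+:6][S-:4].CC[C:5](C=O)=[CH2:3]>>CC[C@@:5]1(C=O)[C:7](C)=[N:6][S:4][CH2:3]1`

One class holds both reactions shown: taken from left to right as drawn, either one is a 1,3-dipolar cycloaddition of a nitrile sulfide to an alkene.

The cyanomethyl member and the methyl member have the same alkene on the left-hand side, with a methylene end at C3 and with an ethyl group and a formyl group on C5. Beside it in each stands a nitrile sulfide with the atom sequence C7, N6, S4: C7 is triple-bonded to N6, N6 carries a positive formal charge and S4 a negative one. The right-hand side of each is one molecule with no formal charges. That molecule holds a five-membered ring of three carbon atoms, one nitrogen atom and one sulfur atom. In both reactions, C7-C5 and S4-C3 form. No pair of labelled atoms bonded on the left-hand side is unbonded on the right-hand side, so no bond is gone outright. C5-C3 drops to a single bond, and C7-N6 is a double bond on the right-hand side, where the left-hand side has a triple bond. The one group that is changed stands directly on C7, an atom whose bonds change, on both sides of each reaction: a cyanomethyl group in the cyanomethyl member, a methyl group in the methyl member. In the cyanomethyl group, the cyano group stands on the methylene carbon next to C7.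

A reaction energy is, for both members, the difference between the separate, relaxed molecules of the two sides, left-hand side subtracted from right-hand side; structures are not part of the comparison: reactants and products are those optimised at B3LYP-D3(BJ)/def2-SVP for both levels; lower means more negative or less positive, and a lower member is named only where the two differ by more than 1.0 kcal/mol; what is compared throughout is the electronic reaction energy in the gas phase.

At B3LYP/def2-SVP the cyanomethyl member shows a reaction energy of -32.6 kcal/mol, the methyl member one of -27.3 kcal/mol: the cyanomethyl member is lower in reaction energy by 5.3 kcal/mol.

The cyanomethyl member's reaction energy at B3LYP-D3(BJ)/def2-SVP amounts to -44.4 kcal/mol, the methyl member's to -37.6 kcal/mol: a difference of 6.8 kcal/mol, and the cyanomethyl member lies lower.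

The difference, the methyl member's reaction energy less the cyanomethyl member's, is what a formal exchange would cost or give: the methyl member's reaction forwards together with the cyanomethyl member's backwards.

The cyanomethyl member's reaction energy shifts by -11.8 kcal/mol between B3LYP/def2-SVP and B3LYP-D3(BJ)/def2-SVP; the methyl member's shifts by -10.3 kcal/mol: the difference goes from +5.3 kcal/mol to +6.8 kcal/mol, a change of 1.5 kcal/mol.

For 1,143 counted pairs from 638 reactions of the class, 0.8 kcal/mol is the median size of a difference's change, 10.1 kcal/mol that of a reaction energy's shift; in eight pairs out of ten the change is 1.9 kcal/mol or less; for the 887 pairs that can be ranked at B3LYP/def2-SVP, the ranking at B3LYP-D3(BJ)/def2-SVP is the same in 799, reversed in 6 and too close to call in 82; the pairs counted for the class include this pair.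

Given a further pair from this class, take the difference at B3LYP-D3(BJ)/def2-SVP to be its value at B3LYP/def2-SVP: within 1.9 kcal/mol of that value eight times out of ten; of the 887 ranked pairs the ranking survives in 799; single reaction energies are shifted at least twice as much, 10.1 kcal/mol against 0.8 kcal/mol in the median; the accuracy of either level is not what these counts test.

Held against that rule, this pair's difference changes by 1.5 kcal/mol, within the rule's 1.9 kcal/mol; the cyanomethyl member stays the lower member, at B3LYP/def2-SVP and at B3LYP-D3(BJ)/def2-SVP.

How often such an estimate holds was counted on some computed cases of the class; for further cases it may hold less often.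

With the geometries unchanged, a better level, ωB97M-V/def2-TZVP, gives reaction energies of -52.5 kcal/mol for the cyanomethyl member and -45.1 kcal/mol for the methyl member.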